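`CC(C)(C)[C:7]([C:2](C)=[CH2:8])=[N+:1]=[N-:6]`

The bonds to be made and broken lie along one chain of five atoms, C8, C2, C7, N1 and N6, in `CC(C)(C)[C:7]([C:2](C)=[CH2:8])=[N+:1]=[N-:6]>>CC(C)(C)[C:7]1=[C:2](C)[CH2:8][N:6]=[N:1]1`. As drawn, from left to right, this step is a 1,5-electrocyclisation of a vinyldiazo compound to a 3H-pyrazole. The reactant, `[CH2:8]=[C:2](C)[C:7](=[N+:1]=[N-:6])C(C)(C)C`, carries its diazo unit at C7: C7 is doubly bonded to N1, N1 is doubly bonded to the terminal nitrogen N6, and the drawing places a positive formal charge on N1 and a negative one on N6. C7 also bears a tert-butyl group and a single bond to C2. C2 bears a methyl group and is doubly bonded to C8, a methylene end with two hydrogens. The chain is open, and its two ends are C8 and N6.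

One bond forms, C8-N6, and it joins these two ends. No bond between atoms of the chain is lost outright in the drawing, and no hydrogen changes its atom; the other changes are changes of bond order. C8-C2 drops to a single bond. C2-C7 rises to a double bond. C7-N1 drops to a single bond. N1-N6 is drawn as a double bond on both sides of the arrow.

What is new in the product, `C[C:2]1=[C:7](C(C)(C)C)[N:1]=[N:6][CH2:8]1`, is a five-membered ring of C7, C2, C8, N6 and N1, closed by C8-N6. The methyl group on C2 and the tert-butyl group on C7 now stand on the ring's carbon-carbon double bond, C8 is a ring methylene bearing N6, and N1 and N6 carry no formal charge.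

In this class one molecule passes through the saddle point; level, geometries and harmonic frequencies: B3LYP-D3(BJ)/def2-SVP, gas phase; both barriers count from the reactant at its lowest located minimum. The energy that vibrations keep at absolute zero, the zero-point energy, differs between starting point and saddle point: that difference is added. The barrier goes from 22.7 kcal/mol in electronic energy to 21.7 kcal/mol with zero-point energy: by -1.0 kcal/mol. 57 reactions counted for the class: a median correction of -1.0 kcal/mol, four in five between -1.2 kcal/mol and -0.8 kcal/mol. A margin of 0.2 kcal/mol around the electronic barrier less 1.0 kcal/mol took in at least four in five of these reactions: keep it for a further reaction. For this reaction the median correction gives 21.7 kcal/mol, the computed barrier 21.7 kcal/mol: a gap of 0.0 kcal/mol, inside the margin.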